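Which bonds change in the step `CC(C)(C)[C@H:2]1[C:4](C)=[CH:5][O:6]1>>CC(C)(C)/[CH:2]=[C:4](/C)[CH:5]=[O:6]`, and how high is its barrier?

In the reactant `C[C:4]1=[CH:5][O:6][C@H:2]1C(C)(C)C`, C2 carries a tert-butyl group and one hydrogen and is the drawn stereocentre; its neighbour C4 carries a methyl group, and C5 carries one hydrogen. The step drawn here, read from left to right, is a four-electron ring opening of a 2H-oxete.

The reactant is a ring of four atoms, three of them carbon and one oxygen. Going round the ring, C4-C2 is a single bond, C5-C4 is the double bond, and O6-C5 and O6-C2 are the two single bonds to oxygen. Four bonds change in this step, and all four belong to the ring. O6-C2 breaks, and the ring opens between oxygen and the carbon with the tert-butyl group. This is the one bond lost, and no bond forms between atoms that were apart in the reactant. The other three changes are changes of order. C5-C4 drops to a single bond. C4-C2 rises to a double bond. O6-C5 rises to a double bond. The substituents stay on their carbons, and no hydrogen moves.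

The product `C/[C:4]([CH:5]=[O:6])=[CH:2]/C(C)(C)C` is an open chain with a new aldehyde group, made of C5 with its hydrogen and O6, and a new carbon-carbon double bond. At one end of that double bond C2 holds the tert-butyl group and its hydrogen, and at the other end C4 holds the methyl group and the aldehyde carbon. As drawn, the tert-butyl and methyl groups lie on opposite sides of the double bond, and C2 is a stereocentre no longer.

Gas phase, electronic energies, barriers from the reactant at its lowest located minimum; the geometries come from B3LYP-D3(BJ)/def2-SVP. At B3LYP-D3(BJ)/def2-SVP this step's barrier is 29.6 kcal/mol, at B3LYP-D3(BJ)/def2-TZVP 28.0 kcal/mol: a move by -1.6 kcal/mol. Eight of ten of the 206 steps of its class computed alike show a move between -2.4 kcal/mol and -1.3 kcal/mol, with a median of -1.8 kcal/mol: this step lies inside that span. For a next step of this class computed alike: add the class's median to the barrier at B3LYP-D3(BJ)/def2-SVP and allow for 0.6 kcal/mol: in eight of ten or more of these steps the sum lay that near the barrier at B3LYP-D3(BJ)/def2-TZVP. For this step too the sum came within the allowance: 27.8 kcal/mol, 0.2 kcal/mol from its barrier at B3LYP-D3(BJ)/def2-TZVP; taken as it is, the barrier at B3LYP-D3(BJ)/def2-SVP misses that at B3LYP-D3(BJ)/def2-TZVP by 1.6 kcal/mol; this step is itself among the 206 steps counted.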